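`Cc1ccc(/[CH:4]=[CH:5]/[CH2:8][O:1][C:6](C)=[CH2:2])cc1`

Begin with the ring of six atoms in which the bonds change: C2, C6, O1, C8, C5 and C4. Here is the step as drawn, so that you can find each of them: `Cc1ccc(/[CH:4]=[CH:5]/[CH2:8][O:1][C:6](C)=[CH2:2])cc1>>Cc1ccc([C@H:4]([CH2:2][C:6](C)=[O:1])[CH:5]=[CH2:8])cc1`. What joins these atoms in the reactant? C2 is a methylene end, double-bonded to C6. C6 carries O1, O1 is tied to C8, C8 is tied to C5, and C5 is double-bonded to C4, the carbon that bears the methylphenyl ring. So you have a chain of six atoms, and its two ends are C2 and C4.

Now read the product. C2-C4 is a new bond, and it closes the ring of reacting atoms. O1-C8 breaks. C6-O1 rises to a double bond, the carbonyl of the ketone. C8-C5 rises to a double bond as well, while C2-C6 and C5-C4 each drop to a single bond. As drawn, from left to right, this step is a Claisen-type [3,3]-sigmatropic rearrangement of an allyl vinyl or allyl aryl ether, sulfide or amine. The saddle point of this step has a chair shape.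

How high is that saddle point? And is there one answer, or does the answer change with the method that supplies the energy? Let us fix the terms. What follows is electronic energy at ωB97M-V/def2-TZVP on geometries from B3LYP-D3(BJ)/def2-SVP in the gas phase, with each barrier counted from the reactant at its lowest located minimum, wherever nothing else is named. In those terms the step has a barrier that comes to 32.4 kcal/mol in electronic energy above the reactant at its lowest located minimum at ωB97M-V/def2-TZVP//B3LYP-D3(BJ)/def2-SVP in the gas phase.

Now hold the structures still and change only the level of theory. What do you get? One set of structures, the saddle point and the minima on both sides as optimised at B3LYP-D3(BJ)/def2-SVP, gives a barrier in electronic energy above the reactant at its lowest located minimum in the gas phase of 27.1 kcal/mol at B3LYP-D3(BJ)/def2-SVP, 25.2 kcal/mol at B3LYP-D3(BJ)/def2-TZVP, 32.4 kcal/mol at M06-2X/6-311+G(d,p), 28.8 kcal/mol at PBE0-D3(BJ)/def2-TZVP and 32.4 kcal/mol at ωB97M-V/def2-TZVP.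

Next, measure each level against the one that supplied the geometries. With B3LYP-D3(BJ)/def2-SVP as the reference, B3LYP-D3(BJ)/def2-TZVP//B3LYP-D3(BJ)/def2-SVP gives a barrier, counted from the reactant at its lowest located minimum, that is 1.9 kcal/mol lower, in electronic energy in the gas phase. Take another functional and basis set: with B3LYP-D3(BJ)/def2-SVP as the reference, M06-2X/6-311+G(d,p)//B3LYP-D3(BJ)/def2-SVP gives a barrier, counted from the reactant at its lowest located minimum, that is 5.3 kcal/mol higher, in electronic energy in the gas phase. Finally, with B3LYP-D3(BJ)/def2-SVP as the reference, PBE0-D3(BJ)/def2-TZVP//B3LYP-D3(BJ)/def2-SVP gives a barrier, counted from the reactant at its lowest located minimum, that is 1.7 kcal/mol higher, in electronic energy in the gas phase.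

And where does the step lead? The path has a reaction energy of -16.0 kcal/mol in electronic energy between the minima at the two ends of the path at B3LYP-D3(BJ)/def2-SVP in the gas phase. The same path shows a reaction energy of -18.8 kcal/mol in electronic energy between the minima at the two ends of the path at ωB97M-V/def2-TZVP//B3LYP-D3(BJ)/def2-SVP in the gas phase.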